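What happens to the barrier of this cycloaddition when the trifluoromethyl group on the alkyne's side chain is replaced by a methoxycarbonyloxy group?

Begin with the drawing, `COC(=O)[N-:4][N+:3](C)=[CH2:7].FC(F)(F)C[C:1]#[CH:9]>>COC(=O)[N:4]1[N:3](C)[CH2:7][C:1](CC(F)(F)F)=[CH:9]1`, and read off which groups sit where. One reactant, `[CH2:7]=[N+:3](C)[N-:4]C(=O)OC`, has a methylene end, C7, on the positively charged N3, and N4, the negatively charged nitrogen, carries the ester group. The alkyne `[CH:9]#[C:1]CC(F)(F)F` has a bare terminal carbon, C9, and an inner carbon, C1, and C1 bears a methylene that carries the trifluoromethyl group. In the other member the alkyne is `[CH:9]#[C:1]COC(=O)OC`, and the same methylene carries the methoxycarbonyloxy group. The changed group therefore sits on the atom next to C1, and it is attached to no reacting atom. Two bonds form, C7-C1 and N4-C9, and the product has a five-membered ring.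

From the structures the forecaster reasoned that the filled orbital of the ester-bearing reactant would pair best with the empty orbital of the alkyne. It expected the trifluoromethyl group to withdraw electron density from the triple bond more strongly than the oxygen of the other group would, lowering the alkyne's empty orbital further. The forecaster concluded that the trifluoromethyl member would have the lower barrier, and that the gap would be small.

What follows is electronic energy at ωB97M-V/def2-TZVP on geometries from B3LYP-D3(BJ)/def2-SVP in the gas phase, with each barrier counted from the separated molecules, wherever nothing else is named. The blind forecast that the trifluoromethyl member would have the lower barrier does not hold: the barrier in electronic energy above the separated molecules at ωB97M-V/def2-TZVP//B3LYP-D3(BJ)/def2-SVP in the gas phase for the trifluoromethyl member, 6.1 kcal/mol, is higher than that for the methoxycarbonyloxy member, 4.6 kcal/mol. On the size of the gap, the blind forecast of 1.2 kcal/mol for the gap by which the trifluoromethyl member would lie below the other, both barriers taken in electronic energy above the separated molecules at ωB97M-V/def2-TZVP//B3LYP-D3(BJ)/def2-SVP in the gas phase, came out 2.7 kcal/mol too large. Going from one group to the other, the barrier in electronic energy above the separated molecules at ωB97M-V/def2-TZVP//B3LYP-D3(BJ)/def2-SVP in the gas phase of the methoxycarbonyloxy member lies 1.5 kcal/mol below that of the trifluoromethyl member.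

Now look at each transition state, starting with the two forming bonds. By bond order is meant the Wiberg bond order in the IAO basis, by charge the IAO charge, at B3LYP-D3(BJ)/def2-SVP. At the transition state of the trifluoromethyl member, C7-C1 and N4-C9 are about equally far along, and C7-C1 and N4-C9 are about equally far along at the transition state of the methoxycarbonyloxy member.

How evenly do the bonds change? The calculation finds a synchronicity of 0.97 at the transition state of the trifluoromethyl member and a synchronicity of 0.92 at the transition state of the methoxycarbonyloxy member. And where on the path do these saddle points stand? The transition state is early in both members. Looking once again at the bonds and the reacting atoms, the two members are about the same in the mean share of their change in bond order that the two forming bonds have made, the charge on C7, the charge on N4, the charge on C1 and the charge on C9, all at the transition state.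

At the end of the step, with the ring closed, the reaction energy in electronic energy between the separate, relaxed molecules of the two sides at ωB97M-V/def2-TZVP//B3LYP-D3(BJ)/def2-SVP in the gas phase for the methoxycarbonyloxy member, -70.3 kcal/mol, is lower than that for the trifluoromethyl member, -68.3 kcal/mol. Set beside those figures another pair of barriers: the barrier in electronic energy above the separated molecules at B3LYP-D3(BJ)/def2-SVP in the gas phase for the trifluoromethyl member, 0.2 kcal/mol, is higher than that for the methoxycarbonyloxy member, -1.3 kcal/mol.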